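Student: When this diazo compound meets vinyl acetate, where on the way to the ring does the top of the barrier sit, and how high is it?

Tutor: Let us begin with what the drawings show. The first partner is `CC[C:7](C)=[N+:8]=[N-:4]`. Its carbon C7 carries an ethyl group and a methyl group and is doubly bonded to N8, which bears the formal positive charge. N8 is in turn doubly bonded to the terminal nitrogen N4, which bears the formal negative charge. The second partner is `CC(=O)O[CH:6]=[CH2:1]`. Here C6 holds the oxygen of the acetate group and one hydrogen, while C1 is a plain methylene end.

Now look at the product, `CC[C@@:7]1(C)[N:8]=[N:4][CH2:1][C@@H:6]1OC(C)=O`. C7 is joined to C6, and N4 is joined to C1, so a ring has closed. Going round it you meet C7, N8, N4, C1 and C6, five atoms. Two bonds form, namely C7-C6 and N4-C1. In the drawing C7-N8 drops to a single bond, and C6-C1 drops to a single bond as well. Both C7 and C6 become stereocentres in the product, C7 with its ethyl and methyl groups, C6 with the acetate oxygen. At the transition state the reacting atoms form a ring of five atoms.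

That leaves the questions the drawings cannot answer. How long are the two new bonds at each end of the path? Where does the transition state lie? How high is the barrier? Does the change happen in a single sweep or with a pause?

Two conventions are needed for what comes next. For the energies, energies are given in electronic energy at B3LYP-D3(BJ)/def2-SVP in the gas phase, unless something else is named, and a barrier is counted from the complex of the two partners. For the bonds, by bond order is meant the Wiberg bond order in the IAO basis.

Start at the reactant end and look at the two gaps, the one from C7 to C6 and the one from N4 to C1. In the calculation, at 3% of the stretch of the path in which the bonds change the electronic energy at B3LYP-D3(BJ)/def2-SVP in the gas phase is 6.5 kcal/mol above the complex of the two partners, with C7-C6 at 2.70 Å (bond order 0.06), N4-C1 at 2.67 Å (0.05).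

Next, walk on toward the saddle point and ask where it stands on this stretch. According to the computed path, the transition state lies at 43% of the stretch of the path in which the bonds change. On its character, judged by how far the bond changes have come, the transition state is early. As for the height, the path's own level yields a barrier in electronic energy above the complex of the two partners at B3LYP-D3(BJ)/def2-SVP in the gas phase that comes to 15.9 kcal/mol. A second treatment on the same geometry gives a barrier in electronic energy above the complex of the two partners at ωB97M-V/def2-TZVP//B3LYP-D3(BJ)/def2-SVP in the gas phase that comes to 17.3 kcal/mol.

You also asked, in effect, about the shape of the journey. Here along the path the bonds change in one stage. Each new bond has its own midpoint on the stretch: C7-C6 is half changed at 52% of the stretch of the path in which the bonds change, and N4-C1 is half changed at 56% of that stretch.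

Finally, go to the product end and look again at the same two distances, now inside the closed ring, and at the energy there. Close to the end, at 98% of the stretch of the path in which the bonds change the electronic energy at B3LYP-D3(BJ)/def2-SVP in the gas phase is 20.4 kcal/mol below the complex of the two partners, with C7-C6 at 1.67 Å (bond order 0.91), N4-C1 at 1.62 Å (0.92).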